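What can be read off the drawing before any number is asked for? The reactant `C[C@]1([CH:9]=O)N[CH2:1]1` is a three-membered ring of one nitrogen and two carbons. One ring carbon is quaternary and carries a methyl group and the aldehyde carbon C9. The other ring carbon is C1, which sits next to the nitrogen and holds H1. The aldehyde hydrogen is H9. Three bonds change: C9-H9 breaks, C1-H1 breaks, and H1-H9 forms. The products are `C[C@@]1([C:9]#[O+])[CH-:1]N1` and `[H][H]`. As drawn, C9 ends with a triple bond to a positively charged oxygen, and C1 ends with a negative formal charge inside the ring. The reacting atoms, counted through the quaternary carbon, make a ring of five atoms at the transition state.

What would one expect from this alone? The forecaster reasoned that H9 should leave C9 like a hydride and that H1 should leave C1 like a proton. It reasoned that the hydride-like bond should lengthen ahead of the new contact between the two hydrogens, and that H1 would be pulled off C1 only afterwards. The forecaster pictured hydride departure and then proton abstraction as two stages through a single transition state. The forecaster judged that the charge-separated product should lie high in energy, so that the transition state would come late. For the barrier, the forecaster argued that two bonds to hydrogen would be broken with poor compensation, and it guessed a value on that ground.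

What must be fixed before any of this can be tested? The convention for energies comes first: the level is B3LYP-D3(BJ)/def2-SVP in the gas phase and the energies are given in electronic energy, unless something else is named; a barrier is counted from the minimum at the reactant end of the path. The meaning of the bond measures comes next: charges are IAO charges and bond orders are Wiberg bond orders in the IAO basis.

Where do the three atom pairs stand at the start of the stretch, and what has the molecule already paid there? The calculation gives this answer: 3% into the stretch of the path in which the bonds change, the electronic energy at B3LYP-D3(BJ)/def2-SVP in the gas phase stands at 77.2 kcal/mol above the minimum at the reactant end of the path; H1-H9 is 1.73 Å long (bond order 0.02), C1-H1 is 1.13 Å long (0.91), C9-H9 is 1.33 Å long (0.79).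

How high is the top? The calculation finds a barrier of 125.2 kcal/mol in electronic energy above the minimum at the reactant end of the path at B3LYP-D3(BJ)/def2-SVP in the gas phase. On the same geometry the second method gives a barrier of 131.3 kcal/mol in electronic energy above the minimum at the reactant end of the path at ωB97M-V/def2-TZVP//B3LYP-D3(BJ)/def2-SVP in the gas phase. On the height, the blind forecast of 105.0 kcal/mol for the barrier in electronic energy above the minimum at the reactant end of the path at B3LYP-D3(BJ)/def2-SVP in the gas phase came out 20.2 kcal/mol too low.

Where on the stretch does that top lie? According to the calculation, the transition state lies at 39% of the stretch of the path in which the bonds change. On the position, the blind forecast that the transition state would be late does not hold: judged by how far the bond changes have come, the transition state is central.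

How far along are the changing bonds there? For one pair the calculation speaks: C1-H1 and H1-H9 are about equally far along at the transition state. The midpoints of the three changes can be asked for one by one. By the calculation, C9-H9 reaches half of its change at 31% of the stretch of the path in which the bonds change. Then C1-H1 reaches half of its change at 38% of that stretch, and H1-H9 reaches half of its change at 40% of that stretch. On the sequence, the blind forecast that C9-H9 would change before H1-H9 along the path has the numbers leaning in its favour: they put C9-H9 ahead, though not by enough on every measure for a firm call.

Does the path show separate stages? On its shape, the forecast that the path would run in two stages does not hold: the path runs in one stage.

What remains is the far side of the top, where the thing to look at is the pair of hydrogens and their distances to the two carbons. In the calculation, 75% into the stretch of the path in which the bonds change, the electronic energy at B3LYP-D3(BJ)/def2-SVP in the gas phase stands at 113.0 kcal/mol above the minimum at the reactant end of the path; H1-H9 is 0.80 Å long (bond order 0.86), C1-H1 is 1.89 Å long (0.12), C9-H9 is 2.17 Å long (0.05).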